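Notes to self, on one saddle point and the several numbers that all get called its barrier.

The drawing: `C[Si](C)(C)C[C:8]1=[CH:2][C:6](=O)[CH2:4]1>>C[Si](C)(C)C[C:8]([CH:2]=[C:6]=O)=[CH2:4]`. The reactant is a ring of four carbons with one ketone in it. C6 is the carbonyl carbon, bonded to C2 and to the methylene carbon C4. C8 sits across the ring from C6, joined to both C2 and C4, and it carries the trimethylsilylmethyl group, so silicon stands one carbon away from the ring. C2 bears one hydrogen. No bond of the silyl group is drawn to change.

Reading across the arrow, C6-C4 breaks. C6-C2 rises to a double bond, and so does C8-C4, while C2-C8 drops to a single bond. In `[CH2:4]=[C:8]([CH:2]=[C:6]=O)C[Si](C)(C)C` the ring is gone: C6 is bonded to C2 and oxygen only, and C4 is a terminal methylene on C8.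

As drawn, from left to right, this step is an electrocyclic ring opening of a cyclobutenone to a vinylketene.

Open questions for this step: how high is the barrier? What happens to that figure as the kind of energy changes? What do other levels give on the same geometries? Where does the product end up?

Convention for these notes: the level is ωB97M-V/def2-TZVP//B3LYP-D3(BJ)/def2-SVP in the gas phase and the energies are given in electronic energy, unless something else is named; a barrier is counted from the reactant at its lowest located minimum.

The starting figure is a 27.4 kcal/mol barrier in electronic energy above the reactant at its lowest located minimum at ωB97M-V/def2-TZVP//B3LYP-D3(BJ)/def2-SVP in the gas phase.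

Now up the ladder of energy kinds, same saddle point throughout. The next rung is a 25.8 kcal/mol barrier in electronic energy with zero-point energy above the reactant at its lowest located minimum at ωB97M-V/def2-TZVP//B3LYP-D3(BJ)/def2-SVP in the gas phase. Then comes a 25.8 kcal/mol barrier in enthalpy above the reactant at its lowest located minimum at ωB97M-V/def2-TZVP//B3LYP-D3(BJ)/def2-SVP in the gas phase. The calculation continues with a 25.6 kcal/mol barrier in free energy (harmonic, 1 atm) above the reactant at its lowest located minimum at ωB97M-V/def2-TZVP//B3LYP-D3(BJ)/def2-SVP in the gas phase. A separate treatment of the low modes brings a 25.7 kcal/mol barrier in free energy (low modes after Grimme, 1 atm) above the reactant at its lowest located minimum at ωB97M-V/def2-TZVP//B3LYP-D3(BJ)/def2-SVP in the gas phase.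

One more choice remains. The standard state of a free energy for dissolved species is the fixed concentration at which every species is taken to stand. On that footing the harmonic route has a 25.6 kcal/mol barrier in free energy (harmonic, 1 M) above the reactant at its lowest located minimum at ωB97M-V/def2-TZVP//B3LYP-D3(BJ)/def2-SVP in the gas phase. The low-mode route has a 25.7 kcal/mol barrier in free energy (low modes after Grimme, 1 M) above the reactant at its lowest located minimum at ωB97M-V/def2-TZVP//B3LYP-D3(BJ)/def2-SVP in the gas phase.

Next, hold the geometries and swap the method. The barrier in electronic energy above the reactant at its lowest located minimum in the gas phase, always with the saddle point and the minima on both sides as optimised at B3LYP-D3(BJ)/def2-SVP, comes to 24.7 kcal/mol at B3LYP-D3(BJ)/def2-SVP, 26.8 kcal/mol at B3LYP/6-31G(d), 28.7 kcal/mol at ωB97X-D/6-311+G(d,p), 29.6 kcal/mol at ωB97X-D/def2-SVP and 27.4 kcal/mol at ωB97M-V/def2-TZVP.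

Each of these can also be set against the level that produced the geometries. Taking them in turn, set against B3LYP-D3(BJ)/def2-SVP, B3LYP/6-31G(d)//B3LYP-D3(BJ)/def2-SVP raises the barrier, counted from the reactant at its lowest located minimum, by 2.1 kcal/mol, both in electronic energy in the gas phase. Next, set against B3LYP-D3(BJ)/def2-SVP, ωB97X-D/6-311+G(d,p)//B3LYP-D3(BJ)/def2-SVP raises the barrier, counted from the reactant at its lowest located minimum, by 4.0 kcal/mol, both in electronic energy in the gas phase. Then, set against B3LYP-D3(BJ)/def2-SVP, ωB97X-D/def2-SVP//B3LYP-D3(BJ)/def2-SVP raises the barrier, counted from the reactant at its lowest located minimum, by 4.9 kcal/mol, both in electronic energy in the gas phase.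

Last question: where the step leads.

The opening has a 1.1 kcal/mol reaction energy in electronic energy between the minima at the two ends of the path at B3LYP-D3(BJ)/def2-SVP in the gas phase.

It also has a 2.7 kcal/mol reaction energy in electronic energy between the minima at the two ends of the path at ωB97M-V/def2-TZVP//B3LYP-D3(BJ)/def2-SVP in the gas phase.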